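Watch the bond that forms and the bond that breaks in this step: `[Pd+:2]([c:5]1c(cc(OC)c(C(N[C@H]2C[C@@H]3CCCCN3CC2)=O)c1)N)(<-[P:3](C(C)(C)C)(C(C)(C)C)C(C)(C)C)<-[OH:1][B-:4]1(OCCO1)[c:6]1ccc(F)cc1>>[Pd:2]([c:5]1cc(C(N[C@@H]2CCN3[C@@H](CCCC3)C2)=O)c(cc1N)OC)(<-[OH:1][B:4]1OCCO1)([c:6]1ccc(cc1)F)<-[P:3](C(C)(C)C)(C(C)(C)C)C(C)(C)C` C6 leaves B4 for Pd2. What happens here is the transmetalation of an aryl boronate to palladium. On Pd2 sit C5 of an aryl ring that carries an amine, a methoxy group and an amide, and O1, the hydroxyl oxygen shared with B4. Pd2 carries tri-tert-butylphosphine through P3. The drawing leaves it out, but C6 bridges B4 and Pd2 from the start. B4 carries O1, C6 of the fluorophenyl ring and both oxygens of its glycol ring. The neural network potential OrbMol v2 yielded energies and structures.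

The forecaster read Pd2 as a cationic, electron-hungry centre and took the ring of Pd2, O1, B4 and C6 as already pre-organised, needing little reorganisation. Anionic, tetrahedral B4 made its aryl group a good nucleophile, and the forecaster thought the fluorine too weak a drag on C6 to matter. The forecaster pictured the metal pulling C6 across readily while boron relaxed toward a neutral trigonal ester still held through O1. The main cost, in this view, lay in stretching C6-B4 before Pd2-C6 bonding paid it back, and in setting the aryl group opposite a strong phosphine donor, with C5 opposite the weak oxygen donor mistakenly counted as a further cost, though an aryl opposite a weak donor is the favourable arrangement. With charge neutralised at the metal, the forecaster judged the step exothermic or close to it, with a modest barrier. The saddle point was pictured as moderately early on the boron side, yet tight around C6, with the palladium contact almost complete and the boron contact stretched only part of the way.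

The calculation answers in two parts, energy first. The scale is gas-phase electronic energy, from the starting form, if nothing else is said. The step passes over a saddle point 10.5 kcal/mol above the start in electronic energy and carries a barrier of 9.2 kcal/mol in free energy at 298 K, low modes after Grimme. One initial conformer stands behind the barrier. The guess for the barrier in electronic energy, 9.0 kcal/mol, was 1.5 kcal/mol too low. The end lies at 0.2 kcal/mol in electronic energy against the start, which counts as level, and in free energy at 298 K the end lies at -1.5 kcal/mol against the start. The potential approximates ωB97M-V with def2-TZVPD.

Now the geometry. At the top the four atoms on Pd2 pair off, C6 across from P3 and O1 across from C5. At the top the angle C5-Pd2-O1 comes to 160°; it is 160° at the outset and 161° at the finish. Pd2-O1 passes from 2.20 Å at the outset to 2.24 Å at the top. Pd2-C6 is 2.14 Å at the top, against 2.37 Å at the outset and 2.03 Å at the finish. For the forming bond at the saddle point the forecast was 2.20 Å, 0.06 Å too long. At the outset C6-B4 is 1.64 Å, at the top 2.01 Å. The guess for the breaking bond at the saddle point, 1.93 Å, turned out 0.08 Å too short. At the outset the sum of the three oxygen-boron-oxygen angles at B4 is 325°, at the top 343°, at the finish 360°. B4-O1 passes from 1.54 Å at the outset to 1.45 Å at the top and to 1.38 Å at the finish. This is one step of the cycle, from a complex taken as already formed.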